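The reactant of `C[C:1]1=[CH:6][CH:4]=[C:5](c2ccccc2F)[CH2:10][S:2](=O)(=O)[CH2:3]1>>C[C:1](/[CH:6]=[CH:4]\[C:5](c1ccccc1F)=[CH2:10])=[CH2:3].O=[S:2]=O` has a sulfonyl group between two methylene carbons. As drawn, from left to right, this step is a cheletropic loss of sulfur dioxide from a 2,7-dihydrothiepine 1,1-dioxide to a hexa-1,3,5-triene whose middle double bond is cis along the chain.

What lies beyond those two carbons? C3 is joined to C1, which carries a methyl group and a double bond to C6. C10 is joined to C5, which carries a phenyl ring and a double bond to C4. That phenyl ring has a fluorine on the carbon next to its point of attachment. C4 and C6 each hold one hydrogen and are joined by a single bond, which closes a seven-membered ring with S2 as its only heteroatom.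

Which bonds to sulfur are lost? C10-S2 breaks and C3-S2 breaks, and S2 departs with both of its oxygens as a separate molecule.

What becomes of the carbon framework? C10-C5 rises to a double bond, and C1-C3 rises to a double bond, each with a terminal methylene group. C4-C6 rises to a double bond as well. C5-C4 drops to a single bond, and C6-C1 drops to a single bond.

Where do the substituents stand in the product? The six carbons form an open chain running C3, C1, C6, C4, C5, C10, with the methyl group on its second carbon and the fluorinated phenyl ring on its fifth.

One level serves throughout, B3LYP-D3(BJ)/def2-SVP, and the energies are electronic; no structure was relaxed in a solvent model: each such model acts on the gas-phase geometries as they are; a barrier is counted from the reactant at its lowest located minimum. This step's barrier is 22.2 kcal/mol in the gas phase and 22.5 kcal/mol in a conductor-like polarizable continuum model of toluene; that makes a shift of +0.3 kcal/mol. Looking at all 137 counted steps of this class, the shifts centre on a median of +0.6 kcal/mol, with eight of ten inside +0.1 kcal/mol to +0.8 kcal/mol; this step is one of the counted; it lies within that span. For a further step that belongs to this class, its barrier in the gas phase plus 0.6 kcal/mol stands for the one in the conductor-like model of toluene, the margin being 0.5 kcal/mol, the span's greatest distance from the median; the margin is as wide as the shift scatters in the class and says nothing of a model's accuracy; at 0.5 kcal/mol the margin is over half of the median's 0.6 kcal/mol: the rule says which way the barrier shifts rather than how far. This step's barrier by the rule is 22.2 kcal/mol plus 0.6 kcal/mol, which is 22.8 kcal/mol, and the calculation in the conductor-like model of toluene has 22.5 kcal/mol; the two lie 0.3 kcal/mol apart, inside the margin; with nothing added the gap would be the same, 0.3 kcal/mol. B3LYP-D3(BJ)/def2-SVP puts this step's gas-phase barrier too low: on the same geometries ωB97M-V/def2-TZVP gives 38.8 kcal/mol.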